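`Cl[C:1]1=[CH:9]C[CH:8]=[CH:7]1.N#C[C:5]#[CH:4]`

To read off the bonds that have to be made and broken between C9, C5, C8 and C4, take the labelled reaction `Cl[C:1]1=[CH:9]C[CH:8]=[CH:7]1.N#C[C:5]#[CH:4]>>N#C[C:5]1=[CH:4][C@H:8]2C[C@@H:9]1[C:1](Cl)=[CH:7]2`. The step drawn here, read from left to right, is a Diels-Alder reaction with an alkyne as the dienophile. The diene `Cl[C:1]1=[CH:9]C[CH:8]=[CH:7]1` is a five-membered carbon ring. Its double bonds are C9-C1 and C7-C8, the single bond C1-C7 joins them, and an unlabelled methylene group closes the ring between C9 and C8. C1 carries the chlorine atom, while C7, C8 and C9 each carry one hydrogen. The chlorine thus stands on an inner carbon of the diene, directly bonded to the end atom C9; the other end atom, C8, is bonded to C7 and to the methylene group. The alkyne `N#C[C:5]#[CH:4]` has the triple bond C5-C4. C5 carries the cyano group and C4 carries one hydrogen. Two bonds form, C9-C5 and C8-C4, and no bond breaks outright. C9 is joined to the alkyne carbon bearing the cyano group, and C8 to the alkyne carbon bearing hydrogen. The other changes are changes of bond order: C9-C1 drops to a single bond, C7-C8 drops to a single bond, C1-C7 rises to a double bond, and the triple bond C5-C4 becomes a double bond. In the product `N#C[C:5]1=[CH:4][C@@H:8]2[CH:7]=[C:1](Cl)[C@H:9]1C2`, a new six-membered ring runs through C9, C5, C4, C8, C7 and C1, and the methylene group bridges C8 and C9. These two bridgehead carbons each bear one hydrogen and are drawn with defined stereochemistry, and the cyano group and the chlorine each stand on a carbon of a double bond. Geometries from B3LYP-D3(BJ)/def2-SVP; on them electronic energies in the gas phase, barriers from the separated molecules. 11.3 kcal/mol at B3LYP-D3(BJ)/def2-SVP, 14.0 kcal/mol at B3LYP-D3(BJ)/def2-TZVP: this step's barrier moves by +2.7 kcal/mol between the two. Its class, 78 steps computed alike, has a median of +2.5 kcal/mol for that change, with eight of ten from +1.6 kcal/mol to +3.1 kcal/mol: this step lies inside that span. The barrier at B3LYP-D3(BJ)/def2-SVP with the class's median added came within 0.9 kcal/mol of the barrier at B3LYP-D3(BJ)/def2-TZVP in eight of ten or more of these steps: allow for as much on a next step of the class. This step's own sum, 13.8 kcal/mol, misses its barrier at B3LYP-D3(BJ)/def2-TZVP by 0.2 kcal/mol: within the allowance; without the median added the miss is 2.7 kcal/mol; this step is one of the 78 steps counted.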